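Across the step every bond stays in place, and start and finish carry one drawing for each molecule: `C/C=[CH:6]/[C:4](=[O:2])[N:7]([C@H:1](C(=O)[NH:3]C(C)(C)C)c1ccccc1Br)[CH2:5]c1ccccc1Cl` (case A) and `C[CH:10](C)[N:11]([C:8](=[O:12])[c:13]1c(F)c(F)c(F)c(F)c1F)[CH2:9]c1ccc(C(=O)NO)cc1` (case B). In each the step is a rotation about the bond from carbon to nitrogen in a tertiary amide. At the moving part the two drawings share one pattern: a carbonyl carbon bonded to its oxygen, to a further carbon, and to a nitrogen that carries only carbon groups. Each nitrogen bears a methylene leading to a benzene ring, C5 at N7 and C9 at N11. The source of energies and geometries is the neural network potential OrbMol v2. The differences lie in what surrounds that pattern. In case A, C4 bears the alkene carbon C6, the start of a propenyl group, whereas in case B, C8 bears C13 of a ring carrying fluorine at all its remaining positions. The second group on nitrogen differs as well: N7 holds the stereocentre C1, which carries a bromophenyl ring and a carboxamide whose nitrogen bears H3 and a tertiary butyl group, while N11 holds C10, the methine of an isopropyl group. The ring beyond C5 carries chlorine, and the ring beyond C9 carries a hydroxamic acid opposite its methylene.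

The account begins with the chlorobenzyl amide. C5 and C1 of case A trade places: C5 is on the side of O2 at the outset, C1 at the finish. At the outset C4-N7 of case A is 1.38 Å, at the top 1.43 Å, at the finish 1.36 Å. H3 sits on the carboxamide nitrogen and O2 on C4, which places both atoms of the next contact within one molecule. H3···O2 of case A is 3.4 Å at the outset, 2.0 Å at the top and 1.9 Å at the finish. The group joined through C6-C4 of case A turns as well. The potential imitates ωB97M-V with def2-TZVPD.

The account turns now to the fluorinated amide. At the outset C10 of case B stands on the side of O12, and at the finish C9 does. C8-N11 of case B moves from 1.35 Å through 1.42 Å at the top to 1.35 Å. C10-N11 of case B turns as well on the way, and a turn about C8-C13 of case B comes with the motion.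

The scale is gas-phase electronic energy, from the starting form. The paths cross a saddle point 13.9 kcal/mol above the start for case A and meet a 21.0 kcal/mol barrier for case B. Each barrier comes from one starting conformer only. End minus start of case A is 0.9 kcal/mol, too little to call one the lower. Each molecule has a single computed saddle point here, and more may exist. Counted from the start, the final form of case B is 1.3 kcal/mol higher. Case B has the higher barrier, 7.1 kcal/mol above that of case A. The drawings keep their contrast here: an alkene at C4, a fluorinated ring at C8. These are different molecules, so a gap in barrier need not come from the axis alone.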